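`[RhH2+:5]<-1(<-[CH:2](C[C@@H]2[C@@H](CCO)OC([C@H]2Sc2ccccc2)=O)=[CH2:3]1)(<-[P:1](C)(C)C)(<-[OH]C)<-[P:4](C)(C)C`

Our organic partner is a terminal alkene, C2-C3, held side-on by Rh5, and C2 carries a methylene that runs into a lactone ring bearing a phenylthio group and a hydroxyethyl chain. On the board we draw the whole step: `[RhH2+:5]<-1(<-[CH:2](C[C@@H]2[C@@H](CCO)OC([C@H]2Sc2ccccc2)=O)=[CH2:3]1)(<-[P:1](C)(C)C)(<-[OH]C)<-[P:4](C)(C)C>>[RhH+:5]([C@@H:2]([CH3:3])C[C@@H]1[C@@H](CCO)OC([C@H]1Sc1ccccc1)=O)(<-[P:1](C)(C)C)(<-[P:4](C)(C)C)<-[OH]C`. As drawn, the step is an insertion of an alkene into one rhodium-hydrogen bond of a cationic dihydride. Around the metal we count H5, a second hydride and the alkene. In the starting complex Rh5 carries two trimethylphosphine ligands and methanol. The origin of both geometries and energies is OrbMol v2, a neural network potential. The whole holds a single positive charge in all, and no counterion was included. At the start the alkene is already lined up with the bond from Rh5 to H5.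

Working from the drawing, the type of step and a note on the start, with no number in hand, the forecaster saw a crowded six-coordinate rhodium centre. Moving H5 to the terminal carbon left the branched carbon C2 on the metal, which the forecaster judged the poorer regiochemistry, as the substituted lactone chain had to stay near the phosphines. The forecaster still counted on the electronics, with the positive charge making the alkene a good acceptor and the remaining hydride weakening whatever lay opposite it. The alignment of the alkene with the metal-hydrogen bond promised little reorganisation, and the spherical orbital of hydrogen let it keep bonding to metal and carbon at the saddle point, which pointed to a low barrier raised a little by the branched alkyl. The forecaster weighed the bonds exchanged against the open site left on a five-coordinate centre, and supposed that an agostic contact or a nearby lactone oxygen partly filled that site and eased the crowding, making the step modestly downhill. At the transition state the forecaster pictured a fairly early, four-centred geometry in which the hydrogen stayed tightly held, its bond to the metal only modestly stretched.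

With the forecast on the board, we turn to the calculation and follow the atoms that move. C3-H5 forms while Rh5-H5 and Rh5-C3 turn into an agostic contact. It is not drawn, but at the end H5 and C3 are still held by Rh5, an agostic contact. At the finish C3-H5 measures 1.19 Å. Where does H5 sit on the climb? At the top Rh5-H5 comes to 1.62 Å; it is 1.57 Å at the outset and 1.86 Å at the finish. The forecast of 1.67 Å for Rh5-H5 at the saddle point turned out 0.05 Å too long. Rh5-C3 goes from 2.29 Å through 2.25 Å at the top to 2.32 Å. Rh5-C2 is 2.15 Å at the top and 2.06 Å at the finish. At the outset C2-C3 is 1.37 Å, at the top 1.42 Å, at the finish 1.49 Å. The angle C2-Rh5-H5 reads about 80° at the top, against about 100° at the outset and 70° at the finish. The metal keeps both phosphines and the methanol from start to end, and we track its bonds to phosphorus as well. Rh5-P4 goes from 2.40 Å at the outset to 2.34 Å at the top and to 2.25 Å at the finish, and Rh5-P1 passes from 2.28 Å through 2.32 Å at the top to 2.38 Å. The saddle-point length of C3-H5 is left out, as the method fixes it less well.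

What does the climb cost us? OrbMol v2 approximates ωB97M-V/def2-TZVPD; a small network taught at that level on similar steps corrected the electronic energies. Electronic energies hold no zero-point energy, and a hydrogen moves in this step. Values are gas-phase electronic energy, measured from the first minimum. The calculation finds an activation barrier of 3.1 kcal/mol and 5.0 kcal/mol for the reverse step. The barrier is that of a single initial conformer. On the barrier the forecaster offered 9.0 kcal/mol, which is 5.9 kcal/mol too high. Counted from the start, the final form is 1.9 kcal/mol lower. The guess of -4.0 kcal/mol for end minus start lay 2.1 kcal/mol too low. Forms with the ligands rearranged were not computed. Just this one step of the cycle was computed.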